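In `C[C:8]#[N+:1][N-:4]/[CH:5]=[N:9]/c1cccc(Cl)c1>>C[c:8]1[n:1][n:4][cH:5][n:9]1-c1cccc(Cl)c1`, no bond has to be broken, and the one that has to be made, the new bond C8-N9, closes the ring. The step drawn here, read from left to right, is a ring closure of an N-imidoyl nitrile imine to a 4H-1,2,4-triazole.

On the reactant side stands an open chain. A methyl group sits on C8, and C8 is joined to N1 by a triple bond. N1 carries a formal positive charge and its neighbour N4 a formal negative charge. N4 is bonded to C5, a carbon with one hydrogen, and C5 is joined by a double bond to N9, which bears a meta-chlorophenyl group. The two atoms of the new bond are therefore the carbon with the methyl group and the nitrogen with the aryl group.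

On the product side stands a neutral five-membered ring of three nitrogens and two carbons: C8, N1, N4, C5 and N9. Neither formal charge remains. N9 now has three carbon neighbours: C8, C5 and the attached carbon of the aryl ring. In one alternating drawing of the ring, C8-N1 is a double bond in place of the triple bond, N4-C5 rises to a double bond, and C5-N9 drops to a single bond.

Each reaction energy is taken between the reactant and the product, each at its lowest located minimum; the geometries come from B3LYP-D3(BJ)/def2-SVP and stay the same at both levels; the energies are electronic, in the gas phase. The reaction energy of this step is -44.7 kcal/mol at B3LYP/def2-SVP, -47.9 kcal/mol at B3LYP-D3(BJ)/def2-SVP; the shift is -3.2 kcal/mol. Among the 65 steps counted for this class, the shift has a median of -2.8 kcal/mol, eight of ten from -3.2 kcal/mol to -1.8 kcal/mol; this step, one of those counted, lies at the lower end of that span. With a further step of this class in hand, the class's rule gives that step's reaction energy at B3LYP-D3(BJ)/def2-SVP as the one at B3LYP/def2-SVP less 2.8 kcal/mol; 1.0 kcal/mol is the margin (how far that span reaches from its median); the margin tells how well the one level can stand in for the other in this class, not how accurate either is. On this step: -44.7 kcal/mol less 2.8 kcal/mol gives -47.5 kcal/mol; the calculation at B3LYP-D3(BJ)/def2-SVP has -47.9 kcal/mol, 0.4 kcal/mol away, inside the margin; the rule aside, 3.2 kcal/mol separates the value at B3LYP/def2-SVP from the value at B3LYP-D3(BJ)/def2-SVP. On the same geometries the more reliable ωB97M-V/def2-TZVP gives this step a reaction energy of -55.6 kcal/mol.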